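`c1(ccc(N)c(N(C(=O)c2cccnc2)C[CH:3]=[CH2:9])[c:2]1)-n1cncc1`

What does it cost to join C2 to C3 in this molecule? The step as drawn is `c1(ccc(N)c(N(C(=O)c2cccnc2)C[CH:3]=[CH2:9])[c:2]1)-n1cncc1>>n1cn(cc1)-c1ccc(c2[c:2]1[C@@H:3]([CH2:9])CN2C(c1cnccc1)=O)N`.

Start with the reactant. C2 is the open carbon of the aryl radical, on a benzene ring. One neighbour of C2 carries the imidazole ring through a ring nitrogen. The other neighbour carries the amide nitrogen, and that nitrogen holds the allyl group, whose methylene leads on to C3 and the terminal carbon C9. The same nitrogen also holds the amide carbonyl with its pyridine ring. An amino group sits on the benzene ring, next to the carbon bearing the amide nitrogen.

Read left to right, the step is a five-membered ring closure by an aryl radical on an allyl group.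

The drawn structures show one new bond, C3-C2. C9-C3 drops to a single bond, and C9 carries the radical in the product. The product holds a new five-membered ring, fused to the benzene ring.

Two questions about geometry come next. How close are C3 and C2 in the transition state? And how much has the double bond stretched there?

The optimised transition state has C3-C2 at 2.35 Å in the transition structure, against C3-C2 measuring 1.53 Å at the product end of the path. For the double bond, the computed structures have a C9-C3 separation of 1.32 Å at the start of the path, C9-C3 measuring 1.34 Å in the transition state and C9-C3 measuring 1.48 Å at the product end.

Now the energy. As for the convention, the scale is gas-phase free energy (low modes treated after Grimme, at 298 K and 1 atm), from the minimum at the start of the path. The neural network potential OrbMol v2 provided both energies and geometries.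

So how high is the climb? The calculation gives this ring closure a barrier that comes to 1.4 kcal/mol. One starting conformer underlies the barrier.

And where does the step finish, with the new ring made and the radical on C9? The computed step comes with a -35.5 kcal/mol reaction energy from the first minimum to the last. The potential approximates ωB97M-V in def2-TZVPD.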